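In `COC[C@H:4]1[CH:1]=[CH:2][CH2:6][N:5]=[N:9]1>>COC/[CH:4]=[CH:1]/[CH:2]=[CH2:6].[N:5]#[N:9]`, the bonds that have to be broken are C4-N9 and C6-N5, and those that have to be made are the new double bonds C4-C1 and C2-C6. The step drawn here, read from left to right, is a retro-Diels-Alder loss of dinitrogen from a 3,6-dihydropyridazine to a diene. The reactant is a six-membered ring of C4, C1, C2, C6, N5 and N9, with one double bond between C1 and C2 and another between N5 and N9. C4 is a stereocentre bearing a hydrogen and a methoxymethyl group, and C6 is a methylene carbon. In the products, C1-C2 drops to a single bond and N5-N9 rises to the triple bond of dinitrogen. The open chain carries the methoxymethyl group on C4, now a trans alkene carbon with one hydrogen, and ends at C6 in a terminal methylene. Counted from the reactant at its lowest located minimum: electronic energies, gas phase, geometries from B3LYP-D3(BJ)/def2-SVP throughout. 8.4 kcal/mol at B3LYP-D3(BJ)/def2-SVP, 11.6 kcal/mol at ωB97M-V/def2-TZVP: this step's barrier moves by +3.2 kcal/mol between the two. Its class, 337 steps computed alike, has a median of +3.3 kcal/mol for that change, with eight of ten from +2.5 kcal/mol to +4.4 kcal/mol: this step lies inside that span. What carries over to a next step computed alike is the barrier at B3LYP-D3(BJ)/def2-SVP plus the class's median, with an allowance of 1.1 kcal/mol, as an estimate of the barrier at ωB97M-V/def2-TZVP: in the class itself that held for eight of ten or more of the steps. This step's own barriers, 8.4 kcal/mol at B3LYP-D3(BJ)/def2-SVP and 11.6 kcal/mol at ωB97M-V/def2-TZVP, differ by 3.2 kcal/mol; the class's median added gives a sum of 11.7 kcal/mol, 0.1 kcal/mol away: within the allowance. This step is one of the 337 steps counted.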